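Question: which bonds change in `CO[C:8]1=[N:9][C@H:4](c2ccc(F)cc2)[CH2:5]1>>CO[C:8](/[N:9]=[CH:4]\c1ccc(F)cc1)=[CH2:5]`, and what barrier does this step carry?

The methoxy group sits on C8, the ring carbon doubly bonded to N9. The fluorophenyl group and one hydrogen sit on C4, the stereocentre of `CO[C:8]1=[N:9][C@H:4](c2ccc(F)cc2)[CH2:5]1` and the ring neighbour of N9 on its other side. C5 is a methylene carbon with two hydrogens and no other substituent, and it links C4 back to C8. N9 bears neither hydrogen nor substituent. The ring has four atoms, C8, N9, C4 and C5, and holds one double bond; the fluorophenyl ring stands outside it as a substituent on C4. No atom carries a formal charge.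

As drawn, from left to right, this step is a four-electron ring opening of a 1-azetine.

All four bonds of the ring change in this one step. C4-C5 breaks, and no new bond forms between any two atoms. C5-C8 rises to a double bond. N9-C4 rises to a double bond. C8-N9 drops to a single bond. No bond to a hydrogen changes, and no bond inside the methoxy group or the fluorophenyl group changes.

The product `[CH2:5]=[C:8](/[N:9]=[CH:4]\c1ccc(F)cc1)OC` is an open chain with no four-membered ring. C5 is now a terminal methylene carbon on the methoxy-bearing C8, and C4 is an imine carbon bearing its hydrogen and the fluorophenyl group. C4 is no longer a stereocentre; the new double bond at N9 is drawn with C8 and the fluorophenyl ring cis across it.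

B3LYP-D3(BJ)/def2-SVP, gas phase, for energies, geometries and harmonic frequencies alike; in this class one molecule passes through the saddle point, and both barriers count from the reactant at its lowest located minimum.

The energy that vibrations keep at absolute zero, the zero-point energy, differs between starting point and saddle point: that difference is added.

This reaction's barrier: 36.8 kcal/mol in electronic energy, 34.7 kcal/mol with zero-point energy; the correction is -2.1 kcal/mol.

Four in five of 329 counted reactions of the class show a correction from -2.1 kcal/mol to -1.5 kcal/mol, median -1.8 kcal/mol.

A margin of 0.3 kcal/mol around the electronic barrier less 1.8 kcal/mol took in at least four in five of these reactions: keep it for a further reaction.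

What the median correction gives here, 35.0 kcal/mol, misses the computed 34.7 kcal/mol by 0.3 kcal/mol: inside the margin.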